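`[BH3-:7][NH3+:9].Cc1ccc(/[CH:1]=[N:8]/C)cc1`

Start with what hangs on the reacting atoms. In the amine borane, B7 carries three hydrogens, H7 among them, and N9 carries three hydrogens, H9 among them, with a formal negative charge on boron and a formal positive charge on nitrogen. In the imine, C1 carries one hydrogen and a benzene ring with a methyl group para to it, and N8 carries a methyl group. The reaction as drawn is `[BH3-:7][NH3+:9].Cc1ccc(/[CH:1]=[N:8]/C)cc1>>[BH2:7][NH2:9].Cc1ccc([CH2:1][NH:8]C)cc1`. The step drawn here, read from left to right, is a transfer of two hydrogens from an amine borane to an imine. The bonds H7-C1 and H9-N8 form, H9-N9 and B7-H7 break, and C1-N8 drops to a single bond.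

The forecaster pictured the two transfers as coupled in one cyclic arrangement, with no charged intermediates to stabilize. The forecaster reasoned that the negative boron would make H7 hydridic and that the positive nitrogen would make H9 acidic. It expected the electrophilic C1 to take the hydride and the basic N8 to take the proton. It thought the ring on C1 would mildly delay hydride attack and that the methyl group on N8 would slightly help proton uptake. It judged that these two effects would roughly offset each other. It inferred its barrier from a cyclic transition state with smoothly changing bond orders. For the reaction energy, it thought the boron-nitrogen side would be neutral to slightly favourable. It reasoned that the imine side would be downhill because two strong single bonds would replace one pi bond and two weaker donor bonds.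

One term comes up further on. Low modes after Grimme means that each vibration's entropy is taken between that of a harmonic oscillator and that of a free rotor, the softer the vibration the closer to the rotor, while zero-point energy and enthalpy stay harmonic.

Now for the height of the climb. Barriers are counted from the separated molecules; unless something else is named they are given in electronic energy, in the gas phase, at ωB97M-V/def2-TZVP//B3LYP-D3(BJ)/def2-SVP. For this step the calculation finds a barrier in electronic energy above the separated molecules at ωB97M-V/def2-TZVP//B3LYP-D3(BJ)/def2-SVP in the gas phase that comes to 14.0 kcal/mol. The blind forecast of 23.0 kcal/mol for the barrier in electronic energy above the separated molecules at ωB97M-V/def2-TZVP//B3LYP-D3(BJ)/def2-SVP in the gas phase was 9.0 kcal/mol too high.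

That is only the first rung of a ladder of energies. Next stands a barrier in electronic energy with zero-point energy above the separated molecules at ωB97M-V/def2-TZVP//B3LYP-D3(BJ)/def2-SVP in the gas phase that comes to 12.1 kcal/mol. One rung on comes a barrier in enthalpy above the separated molecules at ωB97M-V/def2-TZVP//B3LYP-D3(BJ)/def2-SVP in the gas phase that comes to 11.4 kcal/mol. The following rung carries a barrier in free energy (harmonic, 1 atm) above the separated molecules at ωB97M-V/def2-TZVP//B3LYP-D3(BJ)/def2-SVP in the gas phase that comes to 22.8 kcal/mol. One more rung brings a barrier in free energy (low modes after Grimme, 1 atm) above the separated molecules at ωB97M-V/def2-TZVP//B3LYP-D3(BJ)/def2-SVP in the gas phase that comes to 23.6 kcal/mol. The other standard state brings a barrier in free energy (harmonic, 1 M) above the separated molecules at ωB97M-V/def2-TZVP//B3LYP-D3(BJ)/def2-SVP in the gas phase that comes to 20.9 kcal/mol and a barrier in free energy (low modes after Grimme, 1 M) above the separated molecules at ωB97M-V/def2-TZVP//B3LYP-D3(BJ)/def2-SVP in the gas phase that comes to 21.7 kcal/mol.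

Then there is the starting point of the count. The two partners can also sit together before they react, and that meeting point is a zero of its own. From that zero the calculation reports a barrier in electronic energy above the complex of the two partners at ωB97M-V/def2-TZVP//B3LYP-D3(BJ)/def2-SVP in the gas phase that comes to 23.6 kcal/mol. The same zero gives a barrier in free energy (harmonic, 1 atm) above the complex of the two partners at ωB97M-V/def2-TZVP//B3LYP-D3(BJ)/def2-SVP in the gas phase that comes to 22.1 kcal/mol.

As for where the step leads, the calculation gives a reaction energy of -20.7 kcal/mol in electronic energy between the minima at the two ends of the path at ωB97M-V/def2-TZVP//B3LYP-D3(BJ)/def2-SVP in the gas phase. The same two ends give a reaction energy of -17.3 kcal/mol in electronic energy between the minima at the two ends of the path at B3LYP-D3(BJ)/def2-SVP in the gas phase. The remaining figure is a reaction energy of -24.8 kcal/mol in electronic energy between the separate, relaxed molecules of the two sides at ωB97M-V/def2-TZVP//B3LYP-D3(BJ)/def2-SVP in the gas phase. The blind forecast of -21.0 kcal/mol for the reaction energy in electronic energy between the separate, relaxed molecules of the two sides at ωB97M-V/def2-TZVP//B3LYP-D3(BJ)/def2-SVP in the gas phase was 3.8 kcal/mol too high.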